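`N#C[C:8]1=[C:10](C#N)[C@@:2]2(c3ccncc3)[CH:9]=[CH:4][C@@H:6]1[CH2:1][CH2:11]2`

A cyano group sits on each of C8 and C10, a pyridine ring sits on C2 through the ring carbon para to its nitrogen, and one hydrogen sits on C6 in the step `N#C[C:8]1=[C:10](C#N)[C@@:2]2(c3ccncc3)[CH:9]=[CH:4][C@@H:6]1[CH2:1][CH2:11]2>>N#C[c:8]1[c:10](C#N)[c:2](-c2ccncc2)[cH:9][cH:4][cH:6]1.[CH2:1]=[CH2:11]`. The step drawn here, read from left to right, is a retro-Diels-Alder loss of an alkene from a bicyclooctadiene to an arene. In the reactant, C2 and C6 are the two bridgeheads, and three bridges of two carbons each join them. One bridge is the pair C10 and C8, joined by a double bond and carrying the two cyano groups, with C10 bonded to C2 and C8 bonded to C6. The second bridge is the pair C9 and C4, also joined by a double bond, with one hydrogen on each carbon, C9 bonded to C2 and C4 bonded to C6. The third bridge is the saturated pair C11 and C1, two methylene carbons, with C11 bonded to C2 and C1 bonded to C6. Two bonds break: C2-C11 and C6-C1, which tie the methylene bridge to the bridgeheads. C1-C11 rises to a double bond, and this pair of carbons leaves as ethene. C2-C10, C2-C9, C8-C6 and C6-C4, drawn as single bonds in the reactant, gain double-bond character. C10-C8 and C4-C9, drawn as double bonds in the reactant, are drawn as bonds of an arene ring in the product. What is new in the larger product is a benzene ring built from the six carbons of the two unsaturated bridges and the two bridgeheads, with the pyridine ring on C2 and the cyano groups on the neighbouring C10 and C8. The geometries come from B3LYP-D3(BJ)/def2-SVP; the barriers, electronic energies in the gas phase, count from the reactant at its lowest located minimum. From B3LYP-D3(BJ)/def2-SVP to ωB97M-V/def2-TZVP this step's barrier goes from 28.4 kcal/mol to 35.3 kcal/mol: by +6.9 kcal/mol. That move has a median of +6.8 kcal/mol in its class (78 steps computed alike) and runs from +6.0 kcal/mol to +8.0 kcal/mol in eight of ten: this step lies inside that span. Add the class's median to a barrier at B3LYP-D3(BJ)/def2-SVP: in eight of ten or more of these steps the sum lay within 1.2 kcal/mol of the barrier at ωB97M-V/def2-TZVP; on a next step of the class allow for as much. On this step itself 28.4 kcal/mol with the median added gives 35.2 kcal/mol, 0.1 kcal/mol from the 35.3 kcal/mol at ωB97M-V/def2-TZVP: within that allowance.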